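Start with the ring of five reacting atoms at the saddle point of this step: `COC(=O)[C:7]#[N+:6][N-:3]C.Fc1cc(F)cc([C:2]#[N:4])c1>>COC(=O)[c:7]1[n:6][n:3](C)[c:2](-c2cc(F)cc(F)c2)[n:4]1`. Reading the left side, `C[N-:3][N+:6]#[C:7]C(=O)OC` has a chain of three atoms. C7 carries the ester group, N6 stands in the middle with a formal plus charge, and N3 carries the methyl group and a formal minus charge. The partner `[N:4]#[C:2]c1cc(F)cc(F)c1` brings the cyano group, with C2 triple-bonded to N4, on a benzene ring with two fluorines. Two new bonds appear in the product `COC(=O)[c:7]1[n:4][c:2](-c2cc(F)cc(F)c2)[n:3](C)[n:6]1`: C7-N4 and N3-C2. The step drawn here, read from left to right, is a 1,3-dipolar cycloaddition of a nitrile imine to a cyano group.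

The saddle point and the minima on both sides were optimised at B3LYP-D3(BJ)/def2-SVP in the gas phase, and every other level here is a single point on those structures. When I read a barrier in a paper, I look for the level beside it. How high is the barrier for this step? How far does the number move when only the level changes, and in which direction? Unless the sentence names something else, read every energy as electronic energy at B3LYP-D3(BJ)/def2-SVP in the gas phase and every barrier as measured from the separated molecules.

I take the shifts before the barriers. Two of the other levels share one basis set, and I start with that pair. Going from B3LYP-D3(BJ)/def2-SVP to B3LYP/6-31G(d)//B3LYP-D3(BJ)/def2-SVP, in electronic energy in the gas phase, raises the barrier, counted from the separated molecules, by 6.1 kcal/mol. For the second of the pair, going from B3LYP-D3(BJ)/def2-SVP to M06-2X/6-31G(d)//B3LYP-D3(BJ)/def2-SVP, in electronic energy in the gas phase, raises the barrier, counted from the separated molecules, by 3.5 kcal/mol. The remaining two levels share another basis set. For the first of these, going from B3LYP-D3(BJ)/def2-SVP to B3LYP-D3(BJ)/def2-TZVP//B3LYP-D3(BJ)/def2-SVP, in electronic energy in the gas phase, raises the barrier, counted from the separated molecules, by 3.7 kcal/mol. For the second, going from B3LYP-D3(BJ)/def2-SVP to ωB97X-D/def2-TZVP//B3LYP-D3(BJ)/def2-SVP, in electronic energy in the gas phase, raises the barrier, counted from the separated molecules, by 6.8 kcal/mol.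

Now the barriers themselves, in the same order. For the two molecules to reach the saddle point, the calculation puts the climb at a 4.2 kcal/mol barrier above the separated molecules, in electronic energy at B3LYP-D3(BJ)/def2-SVP in the gas phase. Next in line stands a 10.3 kcal/mol barrier above the separated molecules, in electronic energy at B3LYP/6-31G(d)//B3LYP-D3(BJ)/def2-SVP in the gas phase. Then comes a 7.7 kcal/mol barrier above the separated molecules, in electronic energy at M06-2X/6-31G(d)//B3LYP-D3(BJ)/def2-SVP in the gas phase. The step then faces a 7.9 kcal/mol barrier above the separated molecules, in electronic energy at B3LYP-D3(BJ)/def2-TZVP//B3LYP-D3(BJ)/def2-SVP in the gas phase. The last entry is an 11.0 kcal/mol barrier above the separated molecules, in electronic energy at ωB97X-D/def2-TZVP//B3LYP-D3(BJ)/def2-SVP in the gas phase.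

The other end of the step is the product. How much energy separates it from the two starting molecules? The calculation arrives at a reaction energy that comes to -83.4 kcal/mol between the separate, relaxed molecules of the two sides, in electronic energy at B3LYP-D3(BJ)/def2-SVP in the gas phase. The same order continues with a reaction energy that comes to -75.1 kcal/mol between the separate, relaxed molecules of the two sides, in electronic energy at B3LYP/6-31G(d)//B3LYP-D3(BJ)/def2-SVP in the gas phase. Then stands a reaction energy that comes to -90.0 kcal/mol between the separate, relaxed molecules of the two sides, in electronic energy at M06-2X/6-31G(d)//B3LYP-D3(BJ)/def2-SVP in the gas phase. After that comes a reaction energy that comes to -74.2 kcal/mol between the separate, relaxed molecules of the two sides, in electronic energy at B3LYP-D3(BJ)/def2-TZVP//B3LYP-D3(BJ)/def2-SVP in the gas phase. The last of the five is a reaction energy that comes to -84.1 kcal/mol between the separate, relaxed molecules of the two sides, in electronic energy at ωB97X-D/def2-TZVP//B3LYP-D3(BJ)/def2-SVP in the gas phase.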